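Look at what sits on the reacting atoms in this reaction: `Br[C:1]#[N+:6][O-:3].COC[C:5](C(=O)OC)=[CH2:9]>>COC[C@:5]1(C(=O)OC)[C:1](Br)=[N:6][O:3][CH2:9]1`. The step drawn here, read from left to right, is a 1,3-dipolar cycloaddition of a nitrile oxide to an alkene.

What is each molecule? The nitrile oxide, `[O-:3][N+:6]#[C:1]Br`, is a chain of three atoms, C1, N6 and O3, with a bromine atom on C1. A triple bond joins C1 to N6; N6 carries a formal plus charge and O3 a formal minus charge. The alkene, `[CH2:9]=[C:5](COC)C(=O)OC`, has its double bond between C5 and C9. C9 is a plain methylene end with two hydrogens. C5 has no hydrogen at all: it bears a methyl ester group and a methoxymethyl group.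

Which bonds have to change? Two bonds form. C1-C5 is a new bond from the carbon of the nitrile oxide to the substituted carbon of the alkene. O3-C9 is a new bond from the oxygen to the methylene end. The C5-C9 double bond drops to a single bond. The C1-N6 triple bond is drawn as a double bond in the product. O3 and N6 are drawn with a single bond on both sides of the arrow. The formal charges of the nitrile oxide are absent from the product.

And what is new in the product? A ring of five atoms has closed, running through C1, N6, O3, C9 and C5. C1 keeps its bromine in that ring, and C5, with its ester and methoxymethyl groups, is now a stereocentre.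

Both barriers are electronic energies in the gas phase, counted from the separated molecules, on geometries from B3LYP-D3(BJ)/def2-SVP. 4.0 kcal/mol at B3LYP-D3(BJ)/def2-SVP, 9.0 kcal/mol at ωB97M-V/def2-TZVP: this step's barrier moves by +5.0 kcal/mol between the two. For that change the class's median is +4.9 kcal/mol over 1,453 steps computed alike; eight of ten lie between +3.8 kcal/mol and +5.7 kcal/mol; this step lies inside that span. For a next step of this class computed alike: add the class's median to the barrier at B3LYP-D3(BJ)/def2-SVP and allow for 1.1 kcal/mol: so near the sum came to the barrier at ωB97M-V/def2-TZVP in eight of ten or more of these steps. Held against this step: the sum, 8.9 kcal/mol, lies 0.1 kcal/mol from the barrier at ωB97M-V/def2-TZVP, 9.0 kcal/mol: inside the allowance.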